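`[N-:1]=[N+:9]=[O:7].C[C:2](C)=[CH:8]C(=O)C(F)(F)F>>C[C:2]1(C)[N:1]=[N:9][O:7][C@H:8]1C(=O)C(F)(F)F`

`[N-:1]=[N+:9]=[O:7].COC[CH:8]=[C:2](C)C>>COC[C@@H:8]1[O:7][N:9]=[N:1][C:2]1(C)C`

As drawn, from left to right, either reaction is a 1,3-dipolar cycloaddition of nitrous oxide to an alkene.

The trifluoroacetyl member carries a trifluoroacetyl group on C8 and the methoxymethyl member carries a methoxymethyl group there; that is the single change between the two structures. In the trifluoroacetyl group, a carbonyl carbon is bonded to C8 and bears a trifluoromethyl group. In the methoxymethyl group, a methylene carbon is bonded to C8 and bears an oxygen that holds a methyl group. One reactant in each reaction is nitrous oxide, a chain of three atoms, N1, N9 and O7, with a formal positive charge on the central N9 and a formal negative charge on the terminal N1. The other reactant is an alkene with its double bond between C8 and C2; C8 also bears one hydrogen, and C2 bears two methyl groups. In both reactions O7-C8 forms and N1-C2 forms. As drawn, no bond breaks: C8-C2 drops to a single bond, and O7-N9 drops to a single bond. The varied group thus sits directly on an atom that gains a bond. Each product is a ring of five atoms, running C2, N1, N9, O7, C8, with a double bond between N1 and N9 and no formal charges. The two methyl groups, the hydrogen and the varied group stand outside the ring.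

The zero of both barriers is the separated molecules; the kind of energy and the medium stay the same throughout: electronic energy, in the gas phase; at 1.0 kcal/mol or less a gap counts as too close to call; no structure is optimised anew for either level: the geometries are those of B3LYP-D3(BJ)/def2-SVP.

At B3LYP-D3(BJ)/def2-SVP one finds a barrier of 28.4 kcal/mol for the trifluoroacetyl member and of 23.5 kcal/mol for the methoxymethyl member, a gap of 4.9 kcal/mol with the methoxymethyl member as the lower.

The trifluoroacetyl member's barrier stands at 32.4 kcal/mol and the methoxymethyl member's at 27.5 kcal/mol at B3LYP-D3(BJ)/def2-TZVP: the methoxymethyl member has the lower barrier, by 4.9 kcal/mol.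

From B3LYP-D3(BJ)/def2-SVP to B3LYP-D3(BJ)/def2-TZVP the trifluoroacetyl member's barrier moves by +4.0 kcal/mol and the methoxymethyl member's by +4.0 kcal/mol: taken as the methoxymethyl member's barrier less the trifluoroacetyl member's, the gap is -4.9 kcal/mol before the change and after, the same to the tenth.

Taking the counted pairs of the class together, 214 pairs of 201 reactions, the same change of level moves a barrier by 3.3 kcal/mol in the median and a pair's gap by 0.2 kcal/mol, sizes without sign; eight of ten gaps move by 0.5 kcal/mol or less; the order that is called at B3LYP-D3(BJ)/def2-SVP, in 120 pairs, stands at B3LYP-D3(BJ)/def2-TZVP in 111, is turned round in none and is too close to call in 9; this pair is one of those counted.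

Should a further pair of this class come up, what the gap is at B3LYP-D3(BJ)/def2-SVP serves as the estimate at B3LYP-D3(BJ)/def2-TZVP, and eight of ten stay within 0.5 kcal/mol of that; a single barrier is another matter: its median move, 3.3 kcal/mol, is at least twice the gap's, 0.2 kcal/mol; what is counted is what the change of level does to a pair's gap, not the error of either level.

Here the gap moves by 0.0 kcal/mol, which is within the allowance of 0.5 kcal/mol; the pair's order holds: the methoxymethyl member has the lower barrier at B3LYP-D3(BJ)/def2-SVP and at B3LYP-D3(BJ)/def2-TZVP.

How often such an estimate holds was counted on some computed cases of the class; for further cases it may hold less often.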